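`C1COC([C@H:6]2[O:2][O:1][O:3][CH2:5]2)O1`

As a bench chemist, I start with the groups in the drawing: C6 carries one hydrogen and a dioxolane ring, attached through that ring's carbon between its two oxygens, and C5 is a methylene end. The reaction as drawn is `C1COC([C@H:6]2[O:2][O:1][O:3][CH2:5]2)O1>>[O+:3]([O-:1])=[CH2:5].C1COC([CH:6]=[O:2])O1`. The step drawn here, read from left to right, is a cycloreversion of a primary ozonide to a carbonyl oxide and a carbonyl compound. The reactant `C1COC([C@@H:6]2[CH2:5][O:3][O:1][O:2]2)O1` holds two five-membered rings. One is the dioxolane, with two oxygens and three carbons. The other is made of C5, C6, O2, O1 and O3, with its three oxygens in a row and O1 in the middle. Two bonds break, C5-C6 and O1-O2, and the molecule comes apart into two pieces. In the carbonyl oxide `[CH2:5]=[O+:3][O-:1]`, C5-O3 rises to a double bond, O3 bears the formal positive charge and O1 the formal negative charge. In the aldehyde `[O:2]=[CH:6]C1OCCO1`, O2-C6 rises to a double bond, and C6 bears the dioxolane ring and its hydrogen. Both barriers are electronic energies in the gas phase, counted from the reactant at its lowest located minimum, on geometries from B3LYP-D3(BJ)/def2-SVP. This step's barrier reads 17.9 kcal/mol at B3LYP-D3(BJ)/def2-SVP and 17.2 kcal/mol at B3LYP-D3(BJ)/def2-TZVP, a move by -0.7 kcal/mol. Over 31 steps of the class, computed alike, that change has a median of +0.5 kcal/mol; its middle eight tenths run from -0.2 kcal/mol to +1.3 kcal/mol: this step lies under the lower end of that span. A small median move, +0.5 kcal/mol: the allowance is what to mind; take the barrier at B3LYP-D3(BJ)/def2-SVP of a next step computed alike and add the median of its class; the barrier at B3LYP-D3(BJ)/def2-TZVP should lie within 0.8 kcal/mol of that: the sum lay that near in eight of ten or more of the steps counted. Taken as it is, this step's barrier at B3LYP-D3(BJ)/def2-SVP misses the one at B3LYP-D3(BJ)/def2-TZVP by 0.7 kcal/mol; adding the median gives 18.4 kcal/mol and leaves 1.2 kcal/mol: outside the allowance; here the barrier at B3LYP-D3(BJ)/def2-SVP taken as it is lies nearer than the sum. This step is itself among the 31 steps counted.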